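The bond that turns in both compounds joins a benzene ring, with chlorine on each carbon flanking the bond, to a fused ring system. In molecule A, `c12C[C@H]([O:6][c:9]2[c:10]([cH:8]c(c1)F)-[c:2]1[c:1](ccc[c:7]1[Cl:5])[Cl:4])CNC`, that bond is C2-C10, and in molecule B, `[c:17]1([cH:11]c(n(C)c2ccc([cH:15][c:13]12)[C@](c1cncn1C)(OC)c1ccc(cc1)Cl)=O)-[c:12]1[c:16](Cl)ccc[c:14]1[Cl:18]`, it is C17-C12. The step, each time, is a rotation around the bond between two aromatic rings, through the plane. When I think about the shape of these compounds, this turn is the first thing I want to put a figure on. Both geometries and energies stem from a neural network potential, OrbMol v2. The dichlorinated ring is the same in both drawings, and the partner ring is where to look. Around C2-C10 of molecule A, C1 bears a chlorine, C7 bears a chlorine, C9 belongs to a fused ring and C8 bears a hydrogen. Next to the axis of molecule B, C16 bears a chlorine, C14 bears a chlorine, C13 belongs to a fused ring and C11 bears a hydrogen. At the fused side the partners part ways. In molecule A the core is a dihydrobenzofuran, with ring oxygen O6 attached to C9. In molecule B the core is a quinolinone, and C13 is a ring-fusion carbon whose neighbouring ring carbon carries H15. The molecules differ in more than the groups next to the axis. Further out, molecule A has fluorine on its benzene ring and a methylaminomethyl arm on the saturated ring, and molecule B has a carbonyl and a methyl on its nitrogen ring, plus a fully substituted carbon holding methoxy, para-chlorophenyl and methylimidazole groups. Each path here is a single turn of one bond, with the rest of the structure carried along.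

What does each chlorine have to get past on the way through? Start with the dihydrobenzofuran. In the flat form of molecule A C1 lines up with C8, and C7 with C9. The twist of one ring against the other of molecule A is about 75° in the form it leaves, 7° in the transition structure and about 70° in the form it reaches. The torsion C1-C2-C10-C9 of molecule A is 180° at the saddle point. A contact on each edge is worth watching at that geometry. Where C1 of molecule A passes C8, Cl4···H8 closes to 2.24 Å in the transition state. On the edge where C7 of molecule A faces C9, the closest contact at the saddle point is Cl5···O6 at 2.68 Å. The skeleton around the bond takes part as well. The angle C2-C10-C9 of molecule A reads 129° in the transition structure, against 121° in the form it leaves and 121° in the form it reaches. C2-C10 of molecule A moves from 1.48 Å through 1.51 Å in the transition state to 1.48 Å. The scale is gas-phase electronic energy, from the starting form. The passage takes a climb of 32.7 kcal/mol to the saddle point for molecule A. One starting conformer of each molecule was followed. The calculation also gives 31.6 kcal/mol for the reverse step of molecule A. The second minimum of molecule A sits 1.1 kcal/mol above the first. The potential was built to copy ωB97M-V/def2-TZVPD.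

The quinolinone goes through the same motion, with its own partners on each edge. Going through the plane brings C13 of molecule B past C14 and C11 past C16. The twist about C17-C12 of molecule B is about 85° in the form it leaves, 21° at the transition state and about 80° in the form it reaches. Where C13 of molecule B passes C14, H15···Cl18 closes to 2.37 Å at the saddle point. Its passage takes a climb of 39.9 kcal/mol to the saddle point for molecule B. The end minus the start of molecule B is 0.1 kcal/mol, too little to call one the lower. One saddle point was found for each molecule, and more may exist. Set side by side, the two climbs give the comparison I wanted for this pair. The barrier of molecule B is 7.2 kcal/mol higher than that of molecule A.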